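Bonds to track in `C[C:4]#[CH:8].C1CO[BH:5]O1>>C[C:4](=[CH2:8])[B:5]1OCCO1`: C4-B5 and C8-H5 form, B5-H5 breaks. The step drawn here, read from left to right, is a hydroboration of an alkyne by a free monomeric borane, boron and hydrogen adding to one side over four centres. Partner A is `[CH:8]#[C:4]C`, which bears C4 and C8, and partner B is `[BH:5]1OCCO1`, which bears H5 and B5.

Reading the drawing: C4 bears the methyl group, C8 is the terminal carbon with its own hydrogen, and C4-C8 is drawn triple on the left and double on the right. Partner B is a five-membered ring of boron, two oxygens and two carbons. B5 bears H5 and both ring oxygens. In the product B5 sits on C4, the carbon with the methyl group, and the former H5 sits on C8, which is now a methylene end.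

Convention for these notes: the bond orders are of Wiberg's kind, in the IAO basis and the charges are IAO charges, at B3LYP-D3(BJ)/def2-SVP. Open points: what do the three bonds look like at the transition state, how far has each one come, which partner gives electrons, what does it cost to bend each partner into shape, how high is the barrier, and where does the step end?

Geometry now: the optimised structure has 1.74 Å for C4-B5 and 1.65 Å for C8-H5 and 1.28 Å for B5-H5 at the transition state. The ends of the path give the scale: B5-H5 at 1.20 Å at the reactant end of the path, C4-B5 at 1.56 Å at the product end of the path and C8-H5 at 1.09 Å.

Progress of each bond: C4-B5 has made 54% of its change in bond order at the transition state, C8-H5 has made 20% of its change in bond order and B5-H5 has made 34% of its change in bond order. At the transition state, C4-B5 is further along than C8-H5: the bond order of C4-B5 at the transition state, 0.54, is larger than that of C8-H5, 0.19. Where does the saddle point lie between the two ends? On average the three forming and breaking bonds stand at 36% of their change in bond order at the transition state, and this is an early transition state. What does the motion through the saddle point look like? The mode has a single imaginary frequency of 675i cm-1, and of the stretching of the three forming and breaking bonds in the imaginary mode, C8-H5 makes up 81%.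

Which partner gives electrons? Partner A has given up 0.21 e of charge at the transition state, and partner B has taken up 0.21 e of charge at the transition state. Across the frontier orbitals, the gap from the HOMO of partner B to the LUMO of partner A at B3LYP-D3(BJ)/def2-SVP, 9.0 eV, is larger than the gap from the HOMO of partner A to the LUMO of partner B at B3LYP-D3(BJ)/def2-SVP, 8.1 eV.

Energies next. Unless something else is named, barriers are counted from the complex of the two partners and given in electronic energy, in the gas phase, at ωB97M-V/def2-TZVP//B3LYP-D3(BJ)/def2-SVP. How high is the climb? The calculation gives a 38.8 kcal/mol barrier at ωB97M-V/def2-TZVP//B3LYP-D3(BJ)/def2-SVP in the gas phase, in electronic energy, above the complex of the two partners.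

What does the bending cost for each partner? The electronic distortion energy of partner A at B3LYP-D3(BJ)/def2-SVP in the gas phase, 7.7 kcal/mol, is smaller than that of partner B, 30.9 kcal/mol. Splitting the climb into its parts, the 7.7 kcal/mol of electronic energy to distort partner A, the 30.9 kcal/mol of electronic energy to distort partner B and the electronic interaction energy of -7.0 kcal/mol between them add up to the barrier of 31.6 kcal/mol in electronic energy above the separated molecules at B3LYP-D3(BJ)/def2-SVP in the gas phase.

Where does the step end? The path closes with a -42.4 kcal/mol reaction energy at ωB97M-V/def2-TZVP//B3LYP-D3(BJ)/def2-SVP in the gas phase, in electronic energy, between the minima at the two ends of the path.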